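Start with the structures as drawn. The ring partner `O=c1o[cH:8][cH:6][cH:4][c:5]1Cl` carries a chlorine on C5, which sits next to the ring carbonyl, and C8 at the other end of the four-carbon run is bonded to the ring oxygen. The alkyne `CC(C)(C)[C:3]#[CH:1]` has a tert-butyl group on C3 and only a hydrogen on C1. In the product `CC(C)(C)[C:3]1=[CH:1][C@@:5]2(Cl)C(=O)O[C@@H:8]1[CH:6]=[CH:4]2` the new bonds are C5-C1 and C8-C3, and the lactone unit spans the new ring as a bridge.

The forecaster reasoned that the ring partner gives up some delocalization and could still serve as a diene. It reasoned that the alkyne carries nothing that pulls electrons, so the orbital match should be poor. A barrier above that of an activated cycloaddition was therefore expected. For the reaction energy, the forecaster argued that trading pi bonds for two sigma bonds should release energy. It thought that the lost delocalization and the bridged lactone would take some of that gain back.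

How high is the climb? A word on convention: what follows is electronic energy at ωB97M-V/def2-TZVP on geometries from B3LYP-D3(BJ)/def2-SVP in the gas phase wherever nothing else is named, with each barrier counted from the separated molecules. For this saddle point the calculation finds a barrier in electronic energy above the separated molecules at ωB97M-V/def2-TZVP//B3LYP-D3(BJ)/def2-SVP in the gas phase that comes to 22.3 kcal/mol. The blind forecast of 28.0 kcal/mol for the barrier in electronic energy above the separated molecules at ωB97M-V/def2-TZVP//B3LYP-D3(BJ)/def2-SVP in the gas phase came out 5.7 kcal/mol too high. On the energy of the whole step, the blind forecast of -31.0 kcal/mol for the reaction energy in electronic energy between the separate, relaxed molecules of the two sides at ωB97M-V/def2-TZVP//B3LYP-D3(BJ)/def2-SVP in the gas phase came out 8.2 kcal/mol too high.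

That same saddle point can be quoted in other kinds of energy. As for zero-point energy, going from electronic energy to electronic energy with zero-point energy at B3LYP-D3(BJ)/def2-SVP in the gas phase moves the barrier, counted from the separated molecules, by 0.7 kcal/mol, which counts as about the same. The enthalpy of activation is the heat content of the saddle point minus that of the starting molecules, thermal terms included. On that step of the ladder, going from electronic energy to enthalpy at B3LYP-D3(BJ)/def2-SVP in the gas phase moves the barrier, counted from the separated molecules, by 0.3 kcal/mol, which counts as about the same. Next comes free energy: going from electronic energy to free energy (harmonic, 1 atm) at B3LYP-D3(BJ)/def2-SVP in the gas phase raises the barrier, counted from the separated molecules, by 13.5 kcal/mol. With the low modes treated after Grimme, going from electronic energy to free energy (low modes after Grimme, 1 atm) at B3LYP-D3(BJ)/def2-SVP in the gas phase raises the barrier, counted from the separated molecules, by 14.2 kcal/mol. Changing the standard state of the harmonic value leaves a barrier in free energy (harmonic, 1 M) above the separated molecules at ωB97M-V/def2-TZVP//B3LYP-D3(BJ)/def2-SVP in the gas phase that comes to 33.9 kcal/mol.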